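The question is which bonds change in `COc1ccc([C:10]2=[C:4](C)[C:8](=[O:9])[C:3](=[O:5])[O:1]2)cc1>>COc1ccc([C:10]([C:4](C)=[C:8]=[O:9])=[O:1])cc1.[C-:3]#[O+:5]`, and how high the barrier of this step stands. The step drawn here, read from left to right, is a loss of carbon monoxide from a furan-2,3-dione to an alpha-oxoketene. Two bonds have to break, O1-C3 and C3-C8, and no bond forms between atoms that are unbonded in the reactant. C3 is the atom common to both breaking bonds, so it departs from the ring and takes O5 with it. The reactant `COc1ccc([C:10]2=[C:4](C)[C:8](=[O:9])[C:3](=[O:5])[O:1]2)cc1` is built on a five-membered ring of O1, C3, C8, C4 and C10. O1 is the ring oxygen, joined to C3 and to C10. C3 bears O5 by a double bond, which makes it the carbonyl carbon of a cyclic ester with O1 as the ester oxygen. C8 is a ketone carbon bearing O9, bonded directly to C3 on one side and to C4 on the other, so the two carbonyl groups stand side by side in the ring. C4 and C10 share the ring's carbon-carbon double bond. C4 bears a methyl group, and C10 bears a para-methoxyphenyl group, with the methoxy group para to the bond to C10. Neither substituent takes part in a bond change as drawn. The open-chain product `COc1ccc([C:10](=[O:1])[C:4](C)=[C:8]=[O:9])cc1` is new in three bonds: O1-C10 rises to a double bond, which gives an aryl ketone at C10; C4-C10 drops to a single bond; and C8-C4 rises to a double bond, which gives the ketene unit, with C8-O9 drawn double on both sides. In the second product, `[C-:3]#[O+:5]`, C3-O5 rises to a triple bond. Gas phase, electronic energies, barriers from the reactant at its lowest located minimum; the geometries come from B3LYP-D3(BJ)/def2-SVP. The barrier of this step: 36.8 kcal/mol at B3LYP-D3(BJ)/def2-SVP; 34.0 kcal/mol at ωB97M-V/def2-TZVP; the move, -2.8 kcal/mol. Of its class 219 steps are computed alike: for them that move has a median of -0.5 kcal/mol, and eight of ten lie between -2.4 kcal/mol and +0.3 kcal/mol: this step lies under the lower end of that span. Between B3LYP-D3(BJ)/def2-SVP and ωB97M-V/def2-TZVP the class's median move is small, -0.5 kcal/mol: on a next step of this class computed alike it is the allowance that counts: 1.9 kcal/mol around the barrier at B3LYP-D3(BJ)/def2-SVP with the median added, as in eight of ten or more of these steps. This step's own sum, 36.3 kcal/mol, misses its barrier at ωB97M-V/def2-TZVP by 2.3 kcal/mol: more than the allowance.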